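`C[C:4]1=[C:7](F)[CH2:2][S:3](=O)(=O)[CH2:6]1`

Which of the two carbon-sulfur bonds responds when the group on C7 of a five-membered ring sulfone passes from fluoro to 4-pyridyl? The two reactions are `C[C:4]1=[C:7](F)[CH2:2][S:3](=O)(=O)[CH2:6]1>>C[C:4]([C:7](F)=[CH2:2])=[CH2:6].O=[S:3]=O` and `C[C:4]1=[C:7](c2ccncc2)[CH2:2][S:3](=O)(=O)[CH2:6]1>>C[C:4]([C:7](c1ccncc1)=[CH2:2])=[CH2:6].O=[S:3]=O`. In each ring, S3 carries two oxygens and is bonded to the methylene carbons C2 and C6; C4 bears a methyl group and is double-bonded to C7, which bears the varied group. C2-S3 and C6-S3 both break and sulfur dioxide leaves, while C2-C7 rises to a double bond, C4-C6 rises to a double bond and C7-C4 drops to a single bond. What remains is a diene carrying the varied group on C7. The change sits on C7, an atom whose own bonds change order; C7 is directly bonded to C2, while C6 is reached through C4. How high is the barrier for each member? Does the exchange touch C2-S3, the breaking bond next to the group, or C6-S3, the breaking bond beyond C4, or both? How evenly do the two bonds break in each member? Where does each step end?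

What follows is electronic energy at ωB97M-V/def2-TZVP on geometries from B3LYP-D3(BJ)/def2-SVP in the gas phase wherever nothing else is named, with each barrier counted from the reactant at its lowest located minimum. Going from the fluoro member to the 4-pyridyl member raises the barrier in electronic energy above the reactant at its lowest located minimum at ωB97M-V/def2-TZVP//B3LYP-D3(BJ)/def2-SVP in the gas phase by 1.1 kcal/mol, from 33.9 kcal/mol to 35.0 kcal/mol.

At the transition states, the question turns to C2-S3, on the neighbour of C7. For that bond, C2-S3 at the transition state of the 4-pyridyl member, 2.40 Å, is longer than that bond at the transition state of the fluoro member, 2.22 Å. Bond orders are Wiberg bond orders in the IAO basis, at B3LYP-D3(BJ)/def2-SVP. In the same bond, the share of its change in bond order that C2-S3 has made at the transition state of the fluoro member, 49%, is smaller than that at the transition state of the 4-pyridyl member, 60%. Attention then turns to C6-S3, attached to C6 beyond C4, where C6-S3 at the transition state of the 4-pyridyl member, 2.19 Å, is shorter than that bond at the transition state of the fluoro member, 2.35 Å. For its bond order, the share of its change in bond order that C6-S3 has made at the transition state of the 4-pyridyl member, 48%, is smaller than that at the transition state of the fluoro member, 56%. How do the two breaking bonds compare inside each structure? Within one structure, C2-S3 at the transition state of the fluoro member, 2.22 Å, is shorter than C6-S3, 2.35 Å, whereas C6-S3 at the transition state of the 4-pyridyl member, 2.19 Å, is shorter than C2-S3, 2.40 Å. As for position along the path, the transition state is central in both members. Turning to the end of the step, the reaction energy in electronic energy between the separate, relaxed molecules of the two sides at ωB97M-V/def2-TZVP//B3LYP-D3(BJ)/def2-SVP in the gas phase for the 4-pyridyl member, 18.9 kcal/mol, is higher than that for the fluoro member, 15.1 kcal/mol. And the bond lengths at the transition state?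

In this pair the lower barrier in electronic energy above the reactant at its lowest located minimum at ωB97M-V/def2-TZVP//B3LYP-D3(BJ)/def2-SVP in the gas phase goes with the shorter C2-S3 distance at the transition state.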